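The propanoyl member: `CCC(=O)[C:3]1=[CH:6][O:4][C:2]1(C)C>>CCC(=O)[C:3]([CH:6]=[O:4])=[C:2](C)C`. The (trimethylsilyl)methyl member: `C[Si](C)(C)C[C:3]1=[CH:6][O:4][C:2]1(C)C>>C[Si](C)(C)C[C:3](=[C:2](C)C)[CH:6]=[O:4]`.

The two reactions drawn here belong to one class: read from left to right, each is a four-electron ring opening of a 2H-oxete.

Same in both: a four-membered ring made of C2, C3, C6 and O4. C2 carries two methyl groups and is bonded to O4 and C3; C6 carries one hydrogen and is bonded to O4; C6-C3 is the ring double bond. The drawn change is the same too. O4-C2 breaks, and that opens the ring. O4-C6 rises to a double bond, C3-C2 rises to a double bond, and C6-C3 drops to a single bond.

The one group that differs stands on C3. The propanoyl member has a propanoyl group there, joined through its carbonyl carbon. The (trimethylsilyl)methyl member has a (trimethylsilyl)methyl group there, joined through its methylene carbon, which is bonded to a silicon carrying three methyl groups. C3 is neither end of O4-C2: it is the ring neighbour of C2, and its two ring bonds, C3-C2 and C6-C3, both change as drawn.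

Each product is an open-chain aldehyde. C6 is the aldehyde carbon, attached to C3, and C3 is double-bonded to C2, which keeps its two methyl groups. The varied group stays on C3 in each product, so the propanoyl member's product is also a ketone.

Both kinds of energy are computed on one set of geometries, optimised at B3LYP-D3(BJ)/def2-SVP, with the harmonic frequencies from there; a gap is called only where it is larger than 1.0 kcal/mol; the numbers compared are barriers at B3LYP-D3(BJ)/def2-SVP in the gas phase; for either member a barrier is the height above the reactant at its lowest located minimum; to get the zero-point-corrected energy, the harmonic vibrations' zero-point energy is added to the electronic energy.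

In electronic energy the calculation gives 19.7 kcal/mol for the propanoyl member and 25.9 kcal/mol for the (trimethylsilyl)methyl member, a gap of 6.2 kcal/mol with the propanoyl member as the lower.

In the zero-point-corrected energy one finds a barrier of 17.9 kcal/mol for the propanoyl member and of 24.1 kcal/mol for the (trimethylsilyl)methyl member: the two lie 6.2 kcal/mol apart, and the propanoyl member has the lower barrier.

Going from electronic energy to the zero-point-corrected energy, the barrier of the propanoyl member moves by -1.8 kcal/mol, that of the (trimethylsilyl)methyl member by -1.8 kcal/mol: taken as the (trimethylsilyl)methyl member's barrier less the propanoyl member's, the gap is +6.2 kcal/mol before the change and after, the same to the tenth.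

Taking the counted pairs of the class together, 368 pairs of 264 reactions, a barrier's move has a median size of 1.8 kcal/mol, a gap's move one of 0.1 kcal/mol, and eight of ten gaps move by no more than 0.3 kcal/mol; counted over the 296 pairs whose gap is called in electronic energy: the same order in the zero-point-corrected energy in 291, the other order in none, too close to call in 5; this pair is among those counted.

With a further pair of the class in view, what the gap is in electronic energy serves as the estimate in the zero-point-corrected energy, and eight of ten stay within 0.3 kcal/mol of that; a single barrier is another matter: its median move, 1.8 kcal/mol, is at least twice the gap's, 0.1 kcal/mol; none of these numbers says how accurate the harmonic treatment is.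

The gap of this pair moves by 0.0 kcal/mol, which lies within the 0.3 kcal/mol that covers eight cases of ten; the pair's order holds: the propanoyl member has the lower barrier in electronic energy and in the zero-point-corrected energy.

How often such an estimate holds was counted on some computed cases of the class; for further cases it may hold less often.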